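Let us put the reactant on the board, `O=[C:7]1[N:5](O)[CH:3]1[CH2:9]O`, and simply look at what sits where. We have a ring of three atoms: the carbonyl carbon C7, the nitrogen N5 and the carbon C3. C7 bears its exocyclic oxygen, N5 bears a hydroxyl group, and C3 bears one hydrogen and the hydroxymethyl carbon C9. Beside it we draw the product, `O=[C:7](/[CH:3]=[N:5]\O)[CH2:9]O`. Here the small ring is gone. C9 is now attached to the carbonyl carbon, C3 and N5 are drawn with a double bond between them, and C3 remains bonded to C7, so we have an open chain with a ketone next to an oxime.

Comparing the two drawings gives us the bookkeeping. C9-C3 breaks, C7-N5 breaks, C9-C7 forms, and C3-N5 rises to a double bond. The four reacting atoms, C9, C3, N5 and C7, make up a ring of four atoms at the transition state.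

What would one say from the drawings alone? A forecaster who saw only the structures pictured a shift of the hydroxymethyl group in one event, with C9 expected to bridge C3 and C7 and to be partly bonded to both. The forecaster reasoned that the opening of the small ring is what creates a site on C7 able to receive C9. The forecaster concluded that the departure of C9 from C3 should be more advanced than its arrival at C7, and it expected the contact to C7 to be the longer of the two. On the energy, the forecaster thought that the opening of the ring, the new carbon-nitrogen double bond and the conjugation in the product would all help. The forecaster argued that holding three weak partial bonds at once should nonetheless be costly.

Now the picture at the saddle point. How long are the three bonds that form and break? The calculated geometry shows C9-C3 at 2.06 Å and C7-N5 at 2.44 Å and C9-C7 at 2.36 Å at the transition state. On the bond from the migrating carbon to its old partner: the forecast of 2.00 Å for C9-C3 is 0.06 Å shorter than the calculated value and counts as a hit. On the bond to its new partner: the forecast of 2.20 Å for C9-C7 is 0.16 Å shorter than the calculated value.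

Lengths of different kinds of bond are awkward to set against one another, so we turn to bond orders, and a word on terms is due: by bond order is meant the Wiberg bond order in the IAO basis, by charge the IAO charge, at B3LYP-D3(BJ)/def2-SVP on the data set's geometries. For the ring bond we find a bond order of 0.17 for C7-N5 at the transition state, and for the two contacts of C9 we find a bond order of 0.34 for C9-C3 and a bond order of 0.27 for C9-C7. How far has each come between its reactant value and its product value? For the ring bond, C7-N5 stands at 87% of its change in bond order. For the migrating carbon, C9-C3 stands at 66% of its change in bond order, and C9-C7 stands at 28% of its change in bond order. On the two bonds of C9: the blind forecast that C9-C3 would be further along than C9-C7 at the transition state holds: C9-C3 is further along than C9-C7 at the transition state. Setting the ring bond next to the breaking bond of C9, C7-N5 is further along than C9-C3 at the transition state. The bond between C3 and N5 shows a bond order of 1.48 for C3-N5 at the transition state. Where does the charge sit? The calculation puts 0.39 e on C7 and -0.31 e on N5, while the migrating carbon carries -0.06 e on C9. As an overall measure, on average the three forming and breaking bonds stand at 60% of their change in bond order, and the saddle point is late.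

Only now do we ask about heights, and for that we fix our convention: the level is B3LYP-D3/TZVP in the gas phase and the energies are given in electronic energy, unless something else is named; a barrier is counted from the reactant as the data set optimised it on its own. Bond orders and charges are ours, at B3LYP-D3(BJ)/def2-SVP on the geometries of the RGD1 data set; the energies are that set's own, at B3LYP-D3/TZVP; the set assigned the saddle point to this reaction with a trained classifier, and it reports no path followed from it at a DFT level. The data set lists this step in the opposite direction: the side told here as the reactant is the one that it lists as the product, and the barrier told here is counted from the data set's own energies of the saddle point and of that side.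

How high is the climb? The calculation gives a barrier of 41.7 kcal/mol in electronic energy at B3LYP-D3/TZVP in the gas phase (above the reactant as the data set optimised it on its own). On that number: the blind forecast of 40.0 kcal/mol for the barrier in electronic energy at B3LYP-D3/TZVP in the gas phase (above the reactant as the data set optimised it on its own) lies 1.7 kcal/mol under the calculated value and counts as a hit. How do the two sides compare? The calculation gives a reaction energy of -30.3 kcal/mol in electronic energy at B3LYP-D3/TZVP in the gas phase (between the molecules of the two sides, each as the data set optimised it on its own). For the way back, from the open chain to the three-membered ring, the calculation gives a reverse barrier of 72.0 kcal/mol in electronic energy at B3LYP-D3/TZVP in the gas phase (above the product as the data set optimised it on its own).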